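`c1co[c:7]([N+:6]#[C-:5])n1`

Let us start with what is on the board. On the left stands a five-membered ring with one oxygen and one nitrogen in it. C7 is the ring carbon between those two atoms, and its third neighbour is N6, the nitrogen of an isocyano group. N6 carries the formal plus charge and the terminal C5 carries the formal minus charge. On the right the ring is unchanged, C7 now carries C5, and the group is a cyano group with N6 at its end and no formal charges. We can write the whole step as `c1co[c:7]([N+:6]#[C-:5])n1>>c1co[c:7]([C:5]#[N:6])n1`.

In this one step the C7-C5 bond forms and the C7-N6 bond breaks. C5-N6 is drawn as a triple bond on both sides.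

How high is the saddle point between these two structures? And when we say "the barrier", which number do we mean? One saddle point can carry several numbers, all of them correct, so we begin by fixing what we quote. Unless something else is named, an energy here is an electronic energy at ωB97M-V/def2-TZVP on geometries from B3LYP-D3(BJ)/def2-SVP in the gas phase, and a barrier is counted from the reactant at its lowest located minimum. For our step the calculation arrives at a 36.7 kcal/mol barrier in electronic energy above the reactant at its lowest located minimum at ωB97M-V/def2-TZVP//B3LYP-D3(BJ)/def2-SVP in the gas phase.

Now we keep the geometries as they are and change the level of theory. How far does the number move? The barrier in electronic energy above the reactant at its lowest located minimum in the gas phase, always with the saddle point and the minima on both sides as optimised at B3LYP-D3(BJ)/def2-SVP, comes to 40.1 kcal/mol at B3LYP-D3(BJ)/def2-SVP, 37.2 kcal/mol at B3LYP/6-31G(d), 37.1 kcal/mol at B3LYP-D3(BJ)/6-31G(d), 41.0 kcal/mol at ωB97X-D/def2-SVP and 36.7 kcal/mol at ωB97M-V/def2-TZVP.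

Where does each level stand against the one that supplied the geometries? We take them one at a time. Set against B3LYP-D3(BJ)/def2-SVP, B3LYP/6-31G(d)//B3LYP-D3(BJ)/def2-SVP lowers the barrier, counted from the reactant at its lowest located minimum, by 2.8 kcal/mol, both in electronic energy in the gas phase. Beside that, set against B3LYP-D3(BJ)/def2-SVP, B3LYP-D3(BJ)/6-31G(d)//B3LYP-D3(BJ)/def2-SVP lowers the barrier, counted from the reactant at its lowest located minimum, by 2.9 kcal/mol, both in electronic energy in the gas phase. Lastly, set against B3LYP-D3(BJ)/def2-SVP, ωB97X-D/def2-SVP//B3LYP-D3(BJ)/def2-SVP moves the barrier, counted from the reactant at its lowest located minimum, by 0.9 kcal/mol, which counts as about the same, both in electronic energy in the gas phase.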